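`CC(C)[C:1]#[N+:4][O-:8].FC(F)(F)[C:9]#[CH:5]>>CC(C)[c:1]1[n:4][o:8][cH:5][c:9]1C(F)(F)F`

`CC(C)[C:1]#[N+:4][O-:8].COC[C:9]#[CH:5]>>COC[c:9]1[c:1](C(C)C)[n:4][o:8][cH:5]1`

Each of the two reactions drawn here, read from left to right, is a 1,3-dipolar cycloaddition of a nitrile oxide to an alkyne.

Both reactions start from one and the same molecule, isopropyl nitrile oxide: a chain of C1, N4 and O8 with a triple bond C1-N4, a positive formal charge on N4, a negative formal charge on O8, and an isopropyl group on C1. Both partners are terminal alkynes with the triple bond C9-C5, where C5 bears a hydrogen. In the trifluoromethyl member the partner carries a trifluoromethyl group on C9; in the methoxymethyl member it carries a methoxymethyl group on C9, a methylene linked through oxygen to a methyl group. That group is the one change between the two members, and it stands directly on a reacting atom, C9, which gains a new bond. In both members two bonds form, C1-C9 and O8-C5, and no bond breaks as drawn. C1-N4 and C9-C5, triple in the reactants, are double in the product. The new five-membered ring runs through C1, N4, O8, C5 and C9 and is an isoxazole. C1 keeps the isopropyl group and C5 its hydrogen. The product of the trifluoromethyl member bears the trifluoromethyl group on C9, that of the methoxymethyl member the methoxymethyl group on C9.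

The barriers are given in electronic energy, in the gas phase; no structure is optimised anew for either level: the geometries are those of B3LYP-D3(BJ)/def2-SVP; at 1.0 kcal/mol or less a gap counts as too close to call; the two barriers have the same kind of zero: the separated molecules. At M06-2X/def2-TZVP one finds a barrier of 12.5 kcal/mol for the trifluoromethyl member and of 16.0 kcal/mol for the methoxymethyl member; the gap is 3.5 kcal/mol, and the lower barrier is the trifluoromethyl member's. The trifluoromethyl member comes to a barrier of 9.5 kcal/mol at ωB97M-V/def2-TZVP, the methoxymethyl member to one of 13.0 kcal/mol; the gap is 3.5 kcal/mol, and the lower barrier is the trifluoromethyl member's. The barriers move by -3.0 kcal/mol for the trifluoromethyl member and by -3.0 kcal/mol for the methoxymethyl member between M06-2X/def2-TZVP and ωB97M-V/def2-TZVP; the gap, the methoxymethyl member's barrier less the trifluoromethyl member's, stays at +3.5 kcal/mol: unchanged to the tenth. With 182 pairs of 139 reactions of this class counted, a single barrier moves by a median of 3.1 kcal/mol, the gap of a pair by a median of 0.2 kcal/mol, signs left aside; eight of ten gaps stay within 0.5 kcal/mol; where the gap is called at M06-2X/def2-TZVP, in 95 pairs, the order holds at ωB97M-V/def2-TZVP in 88, turns in none and is too close to call in 7; this pair is among those counted. With a further pair of the class in view, the gap at M06-2X/def2-TZVP carries over to ωB97M-V/def2-TZVP as it is, within 0.5 kcal/mol in eight cases of ten; a single barrier is another matter: its median move, 3.1 kcal/mol, is at least twice the gap's, 0.2 kcal/mol; the 0.5 kcal/mol comes from the spread of the gaps' moves and says nothing of the error of either level. For this pair the gap's move is 0.0 kcal/mol: within the 0.5 kcal/mol that covers eight cases of ten; the order of the two holds, with the trifluoromethyl member the lower at M06-2X/def2-TZVP as at ωB97M-V/def2-TZVP.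

How often such an estimate holds was counted on some computed cases of the class; for further cases it may hold less often.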